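`CC(=O)[N-:2]/[N+:7](C)=[N:5]/C.FC(F)[C:3]#[CH:6]`

Two bonds have to be made, N5-C6 and N2-C3. No bond is lost outright, yet two others have to give something up: N5-N7 drops to a single bond, and C6-C3 is a triple bond on the left of the drawing and a double bond on the right. Before anything else is claimed, the whole change has to be on the table: `CC(=O)[N-:2]/[N+:7](C)=[N:5]/C.FC(F)[C:3]#[CH:6]>>CC(=O)[N:2]1[N:7](C)[N:5](C)[CH:6]=[C:3]1C(F)F`. As drawn, from left to right, this step is a 1,3-dipolar cycloaddition of an azimine to an alkyne.

What can be read from that line alone? On the left, N2 carries the acetyl group and the formal negative charge. N7 carries a methyl group and the formal positive charge, and it stands between N2 and N5. N5 carries the second methyl group. In the other molecule, C3 bears the difluoromethyl group and C6 bears the hydrogen. The molecule on the right holds a five-membered ring. Going round it one meets N2, N7, N5, C6 and C3, and every substituent stays on the atom that brought it. The formal charges are gone.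

So the drawing settles which atoms meet: N5 goes to the carbon with the hydrogen, N2 to the carbon with the difluoromethyl group. It settles nothing about energy. What has to be known? How high is the summit of the path? Where on the path does the transition state lie? Does an intermediate have to be looked for along the way?

Two conventions need fixing before any number can be trusted. By bond order is meant the Wiberg bond order in the IAO basis, by charge the IAO charge. Further, the level is B3LYP-D3(BJ)/def2-SVP in the gas phase and the energies are given in electronic energy, unless something else is named; a barrier is counted from the complex of the two partners.

The things to watch are the two gaps, N5-C6 and N2-C3, and the energy that goes with them. In the calculation, at 1% of the stretch of the path in which the bonds change the electronic energy at B3LYP-D3(BJ)/def2-SVP in the gas phase is 7.3 kcal/mol above the complex of the two partners, with N5-C6 at 2.56 Å (bond order 0.06), N2-C3 at 2.68 Å (0.05).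

Now the summit. Where does the transition state lie? The transition state comes at 45% of the stretch of the path in which the bonds change, and judged by how far the bond changes have come, the transition state is early.

What do the same two gaps measure at that spot? At 45% of the stretch of the path in which the bonds change the electronic energy at B3LYP-D3(BJ)/def2-SVP in the gas phase is 15.3 kcal/mol above the complex of the two partners, with N5-C6 at 2.01 Å (bond order 0.40), N2-C3 at 2.27 Å (0.26).

How high is the summit, then, counted as a barrier? Two numbers have to be set side by side: a barrier of 15.3 kcal/mol in electronic energy above the complex of the two partners at B3LYP-D3(BJ)/def2-SVP in the gas phase, and a barrier of 20.1 kcal/mol in electronic energy above the complex of the two partners at ωB97M-V/def2-TZVP//B3LYP-D3(BJ)/def2-SVP in the gas phase.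

A careful reader still has the third question to ask: is there an intermediate to search for on the way across? The path runs in one stage.

One more check of the pair N5-C6 and N2-C3 remains, this time at the far side of the stretch. On the computed path, at 98% of the stretch of the path in which the bonds change the electronic energy at B3LYP-D3(BJ)/def2-SVP in the gas phase is 26.5 kcal/mol below the complex of the two partners, with N5-C6 at 1.41 Å (bond order 1.13), N2-C3 at 1.67 Å (0.88). At 98% of that stretch the path is not yet at its end: the energy there lies 29.1 kcal/mol above the minimum at the product end of the path. The calculation gives a -55.6 kcal/mol reaction energy in electronic energy between the minima at the two ends of the path at B3LYP-D3(BJ)/def2-SVP in the gas phase.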